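`C/[N:1]=[CH:6]/[CH:8]=[CH:9]\[O:7][C:3](=O)c1ccccc1`

N1 carries a methyl group and a double bond to C6. C6 is joined to C8, C8 is double-bonded to C9, and C9 carries O7. O7 is bonded to C3, which bears a carbonyl oxygen and a phenyl ring. The reaction as drawn is `C/[N:1]=[CH:6]/[CH:8]=[CH:9]\[O:7][C:3](=O)c1ccccc1>>C[N:1](/[CH:6]=[CH:8]\[CH:9]=[O:7])[C:3](=O)c1ccccc1`. As drawn, from left to right, this step is a 1,5-shift of an acyl group from oxygen to nitrogen. N1-C3 forms and O7-C3 breaks. C6-C8 and C9-O7 each rise to a double bond, while N1-C6 and C8-C9 each drop to a single bond.

The forecaster pictured the lone pair of N1 adding to C3 in one concerted motion. One would expect the phenyl ring on C3 to ease the positive charge there and the chain to spread the negative charge that O7 would take on. The forecaster reasoned that a charge-separated transition state would find no solvent to support it in the gas phase and that the chain would have to twist to bring N1 over C3. It judged that these costs would outweigh that help. The forecaster reasoned that an amide would be worth more than an ester and that a carbon-oxygen double bond would be stronger than a carbon-nitrogen double bond. The forecaster expected the product to keep a conjugated chain and the step to run downhill.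

Now to the calculation. The level is ωB97M-V/def2-TZVP//B3LYP-D3(BJ)/def2-SVP in the gas phase and the energies are given in electronic energy, unless something else is named; a barrier is counted from the reactant at its lowest located minimum. For this shift the calculation finds a barrier of 14.8 kcal/mol in electronic energy above the reactant at its lowest located minimum at ωB97M-V/def2-TZVP//B3LYP-D3(BJ)/def2-SVP in the gas phase. The blind forecast of 28.0 kcal/mol for the barrier in electronic energy above the reactant at its lowest located minimum at ωB97M-V/def2-TZVP//B3LYP-D3(BJ)/def2-SVP in the gas phase was 13.2 kcal/mol too high.

A second starting point for the same saddle point yields a barrier of 9.9 kcal/mol in electronic energy above the minimum at the reactant end of the path at ωB97M-V/def2-TZVP//B3LYP-D3(BJ)/def2-SVP in the gas phase.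

The method is the next thing to vary, and the barrier in electronic energy above the reactant at its lowest located minimum in the gas phase, always with the saddle point and the minima on both sides as optimised at B3LYP-D3(BJ)/def2-SVP, comes to 13.1 kcal/mol at B3LYP-D3(BJ)/def2-SVP, 14.6 kcal/mol at B3LYP-D3(BJ)/6-31G(d), 15.3 kcal/mol at B3LYP-D3(BJ)/def2-TZVP, 11.5 kcal/mol at PBE0-D3(BJ)/def2-SVP and 14.8 kcal/mol at ωB97M-V/def2-TZVP. Taking the methods one at a time, in electronic energy in the gas phase, the change from B3LYP-D3(BJ)/def2-SVP to B3LYP-D3(BJ)/6-31G(d)//B3LYP-D3(BJ)/def2-SVP raises the barrier, counted from the reactant at its lowest located minimum, by 1.5 kcal/mol. Then in electronic energy in the gas phase, the change from B3LYP-D3(BJ)/def2-SVP to B3LYP-D3(BJ)/def2-TZVP//B3LYP-D3(BJ)/def2-SVP raises the barrier, counted from the reactant at its lowest located minimum, by 2.2 kcal/mol. Finally, in electronic energy in the gas phase, the change from B3LYP-D3(BJ)/def2-SVP to PBE0-D3(BJ)/def2-SVP//B3LYP-D3(BJ)/def2-SVP lowers the barrier, counted from the reactant at its lowest located minimum, by 1.6 kcal/mol.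

Solvent is the last setting to vary. For acetonitrile, going from the gas phase to a conductor-like polarizable continuum model of acetonitrile at B3LYP-D3(BJ)/def2-SVP, in electronic energy, lowers the barrier, counted from the reactant at its lowest located minimum, by 2.7 kcal/mol, and going from the gas phase to the SMD (solvation model based on density) continuum model of acetonitrile at B3LYP-D3(BJ)/def2-SVP, in electronic energy, lowers the barrier, counted from the reactant at its lowest located minimum, by 2.9 kcal/mol. For toluene, going from the gas phase to a conductor-like polarizable continuum model of toluene at B3LYP-D3(BJ)/def2-SVP, in electronic energy, lowers the barrier, counted from the reactant at its lowest located minimum, by 1.3 kcal/mol, and going from the gas phase to the SMD (solvation model based on density) continuum model of toluene at B3LYP-D3(BJ)/def2-SVP, in electronic energy, lowers the barrier, counted from the reactant at its lowest located minimum, by 1.8 kcal/mol.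

The step ends at the enal amide side of the drawing. It has a reaction energy in electronic energy between the minima at the two ends of the path at ωB97M-V/def2-TZVP//B3LYP-D3(BJ)/def2-SVP in the gas phase that comes to -4.0 kcal/mol. It also has a reaction energy in electronic energy between the separate, relaxed molecules of the two sides at ωB97M-V/def2-TZVP//B3LYP-D3(BJ)/def2-SVP in the gas phase that comes to -3.4 kcal/mol. The step shows a reaction energy in electronic energy between the minima at the two ends of the path at B3LYP-D3(BJ)/def2-SVP in the gas phase that comes to -5.5 kcal/mol. The blind forecast of -12.0 kcal/mol for the reaction energy in electronic energy between the separate, relaxed molecules of the two sides at ωB97M-V/def2-TZVP//B3LYP-D3(BJ)/def2-SVP in the gas phase was 8.6 kcal/mol too low.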